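`C=C/[CH:4]=[N+:7](/C)[O-:9].[CH:5]#[CH:3]>>C=C[C@@H:4]1[N:7](C)[O:9][CH:3]=[CH:5]1`

`CC(=O)/[CH:4]=[N+:7](/C)[O-:9].[CH:5]#[CH:3]>>CC(=O)[C@@H:4]1[N:7](C)[O:9][CH:3]=[CH:5]1`

The pair shown is made of two reactions of a single class: each time, from left to right as drawn, a 1,3-dipolar cycloaddition of a nitrone to an alkyne.

The vinyl member carries a vinyl group on C4 of the nitrone, and the acetyl member carries an acetyl group on that same atom; this is the single change between the two reactions. On the left-hand side of each stand two molecules: the nitrone, with its C4-N7 double bond, a positive formal charge on N7 and a negative one on O9, and the alkyne, whose atoms C5 and C3 share a triple bond. The right-hand side of each holds one molecule, with a five-membered ring of C4, N7, O9, C3 and C5. It has two new bonds, C4-C5 and O9-C3. C4-N7 drops to a single bond, C5-C3 drops to a double bond, and N7 and O9 are neutral. The changed group stands directly on C4 on both sides, an atom whose bonds change; on the right-hand side C4 is a ring atom.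

Only the level changes; the reaction energies stay electronic and in the gas phase; two reaction energies within 1.0 kcal/mol of each other are too close to call; otherwise the more negative one is named as the lower; the four numbers rest on the structures optimised at B3LYP-D3(BJ)/def2-SVP; right-hand side less left-hand side, taken between the separate, relaxed molecules of the two sides: that is either member's reaction energy. Taken at B3LYP-D3(BJ)/def2-SVP, the reaction energy is -43.7 kcal/mol in the vinyl member's case and -48.0 kcal/mol in the acetyl member's: a difference of 4.3 kcal/mol, and the acetyl member lies lower. At B3LYP-D3(BJ)/def2-TZVP the reaction energy of the vinyl member is -37.0 kcal/mol and that of the acetyl member -42.0 kcal/mol; the acetyl member's reaction energy is the lower of the two, by 5.0 kcal/mol. The acetyl member's reaction energy less the vinyl member's equals the energy of an exchange on paper, in which the acetyl member's reaction runs forwards and the vinyl member's backwards. Between B3LYP-D3(BJ)/def2-SVP and B3LYP-D3(BJ)/def2-TZVP the shifts in reaction energy are +6.7 kcal/mol for the vinyl member, +6.0 kcal/mol for the acetyl member; that takes the difference from -4.3 kcal/mol to -5.0 kcal/mol: a change of 0.7 kcal/mol. For 482 counted pairs from 461 reactions of the class, a pair's difference changes by a median of 0.6 kcal/mol, against 7.5 kcal/mol for a reaction energy alone, both as sizes; in eight pairs out of ten the change is 1.1 kcal/mol or less; 315 pairs can be ranked at B3LYP-D3(BJ)/def2-SVP, and at B3LYP-D3(BJ)/def2-TZVP the ranking is unchanged in 285, reversed in none and lost, as too close, in 30; this pair is one of the pairs counted for the class. On a further pair from this class, estimate the difference at B3LYP-D3(BJ)/def2-TZVP by the one at B3LYP-D3(BJ)/def2-SVP; eight times out of ten the two lie within 1.1 kcal/mol; the lower member stays the lower in 285 of 315 pairs that can be ranked; one reaction energy alone shifts by 7.5 kcal/mol in the median, at least double the 0.6 kcal/mol of a difference; the accuracy of either level is not what these counts test. The rule, applied to this pair, misses by 0.7 kcal/mol, within the 1.1 kcal/mol allowed; the acetyl member stays the lower member, at B3LYP-D3(BJ)/def2-SVP and at B3LYP-D3(BJ)/def2-TZVP.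

How often such an estimate holds was counted on some computed cases of the class; for further cases it may hold less often.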